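Student: What happens to the azide group in this furan compound, and how high is the barrier on the way?

Tutor: Let us begin at the reactant end of the path and simply read the molecule, `[N-:6]=[N+:2]=[N:9][CH2:5]/[CH:8]=[CH:1]/c1ccco1`. The furan ring, five atoms with one oxygen among them, carries a chain of three carbons. C1 is the chain carbon bonded to the ring, and a double bond joins it to C8. A single bond joins C8 to C5, and C5 carries the azide group through N9. Counted from carbon, the nitrogens of that group are N9, N2 and the terminal N6. Now put the product beside it, with the reacting atoms labelled: `c1coc(/[CH:1]=[CH:8]/[CH2:5][N:9]=[N+:2]=[N-:6])c1>>c1coc([C@@H:1]([N:6]=[N+:2]=[N-:9])[CH:8]=[CH2:5])c1`.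

Compare the two drawings atom by atom. In the product C1 carries N6, so N6-C1 is a new bond, and N9-C5 breaks. C8-C1 drops to a single bond, and C5-C8 rises to a double bond, which gives a terminal methylene at C5. Counted from carbon, the nitrogens in the product are N6, N2 and N9, with N9 now the terminal atom.

The step drawn here, read from left to right, is a [3,3]-sigmatropic shift of an allylic azide (Winstein rearrangement).

To follow this along the path we need two conventions. Unless something else is named, an energy here is an electronic energy at B3LYP-D3(BJ)/def2-SVP in the gas phase, and a barrier is counted from the minimum at the reactant end of the path. By bond order is meant the Wiberg bond order in the IAO basis.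

Look at N6 and C1, and at N9 and C5.

26% into the stretch of the path in which the bonds change, the electronic energy at B3LYP-D3(BJ)/def2-SVP in the gas phase stands at 20.2 kcal/mol above the minimum at the reactant end of the path; N6-C1 is 2.45 Å long (bond order 0.12), N9-C5 is 1.91 Å long (0.57).

Where does the transition state lie?

The transition state lies at 54% of the stretch of the path in which the bonds change. Judged by how far the bond changes have come at the transition state, 55% on average (under 40% early, over 60% late), the transition state is central; the per cent of the stretch says where it lies on the way, which is another measure. The path has a single stage.

How high is that transition state?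

The calculation gives a barrier in electronic energy above the minimum at the reactant end of the path at B3LYP-D3(BJ)/def2-SVP in the gas phase that comes to 25.2 kcal/mol. Beside it stands a barrier in electronic energy above the minimum at the reactant end of the path at ωB97M-V/def2-TZVP//B3LYP-D3(BJ)/def2-SVP in the gas phase that comes to 28.8 kcal/mol.

Which of the two bonds has come further at the transition state, N6-C1 or N9-C5?

At the transition state, N6-C1 is less advanced than N9-C5.

Beyond the transition state, return to the same four atoms, N6, C1, N9 and C5.

74% into the stretch of the path in which the bonds change, the electronic energy at B3LYP-D3(BJ)/def2-SVP in the gas phase stands at 23.0 kcal/mol above the minimum at the reactant end of the path; N6-C1 is 1.91 Å long (bond order 0.54), N9-C5 is 2.56 Å long (0.11).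

Note that the point at 74% of that stretch is not the path's end: its energy stands 14.4 kcal/mol above the minimum at the product end of the path. The calculation finds a reaction energy in electronic energy between the minima at the two ends of the path at B3LYP-D3(BJ)/def2-SVP in the gas phase that comes to 8.6 kcal/mol.

Do N9-C5 and N6-C1 change together or one after the other?

Along the path N9-C5 changes before N6-C1: N9-C5 is half changed at 33% of the stretch of the path in which the bonds change, and N6-C1 is half changed at 67% of that stretch.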